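Looking at `C/[CH:2]=[C:5](\N)[C@H:4](C)[CH:1]=O` next to `C[C@H:2]([CH:1]=O)/[C:5](N)=[CH:4]\C`, the forecaster thought at once of a formyl group changing ends. Let us draw what is there. C1 is the formyl carbon, and it hangs on C4, which also carries a methyl group. C4 is joined to C5, the carbon with the amino group, and C5 is doubly bonded to C2, which carries the other methyl group. In the product C1 sits on C2, and the double bond lies between C5 and C4. That gives us the whole list of changes. C1-C2 forms. C4-C1 breaks. C4-C5 rises to a double bond, and C5-C2 drops to a single bond. With C1, C2, C5 and C4 all taking part, the reacting atoms close a ring of four atoms at the transition state.

Now the forecast, before we look at anything computed. The forecaster reasoned that both ends of the three-carbon frame carry the same groups, so that the two sides of the path should lie close in energy. It reasoned that a transition state between two such ends should be central, with the two partial bonds to C1 of equal length. The forecaster pictured the formyl carbon bridging C2 and C4, and it expected both contacts to be stretched beyond an ordinary single bond. On the height of the climb, the forecaster argued that a shift of a carbon group across three atoms is intrinsically difficult. It thought that the amino group and the carbonyl group could polarise the transition state and so soften the barrier. It also judged that the central carbon would be the least effective place for the amino group (probably a mistake, since the group there makes an enamine whose nucleophilic C2 can attack the formyl carbon), so that the relief should be limited. The barrier was expected to remain high.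

Let us turn to the optimised structures, geometry to begin with. We start from C4-C1 measuring 1.52 Å at the reactant end of the path, and we end with C1-C2 measuring 1.52 Å at the product end of the path. At the saddle point we find C1-C2 measuring 1.84 Å at the transition state. For this new contact, the forecast of 2.20 Å for C1-C2 came out 0.36 Å too long. The other contact of the formyl carbon appears as C4-C1 measuring 1.85 Å. The forecast of 2.20 Å for C4-C1 came out 0.35 Å too long.

How far along are these bonds electronically? A word on bookkeeping comes here: the charges are IAO charges and the bond orders are of Wiberg's kind, in the IAO basis, at B3LYP-D3(BJ)/def2-SVP. The calculation finds C1-C2 with a bond order of 0.59 at the transition state and C4-C1 with a bond order of 0.58. Along the frame we have C4-C5 with a bond order of 1.14 and C5-C2 with a bond order of 1.16. In terms of progress, C1-C2 has made 61% of its change in bond order, while C4-C1 has made 41% of its change in bond order. We can also write on the board that the two forming and breaking bonds have made 51% of their change in bond order on average. Where the saddle point lies on the path is then the question, and the blind forecast that the transition state would be central holds: the saddle point is central.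

What remains is the energy. We write the convention on the board: unless something else is named, an energy here is an electronic energy at ωB97M-V/def2-TZVP on geometries from B3LYP-D3(BJ)/def2-SVP in the gas phase, and a barrier is counted from the minimum at the reactant end of the path. Between the two drawn molecules there is a 2.1 kcal/mol reaction energy in electronic energy between the minima at the two ends of the path at ωB97M-V/def2-TZVP//B3LYP-D3(BJ)/def2-SVP in the gas phase. For the climb to the four-membered arrangement the computed profile has a 47.9 kcal/mol barrier in electronic energy above the minimum at the reactant end of the path at ωB97M-V/def2-TZVP//B3LYP-D3(BJ)/def2-SVP in the gas phase. On that height, the blind forecast of 37.0 kcal/mol for the barrier in electronic energy above the minimum at the reactant end of the path at ωB97M-V/def2-TZVP//B3LYP-D3(BJ)/def2-SVP in the gas phase came out 10.9 kcal/mol too low.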